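The forecaster could see the two drawn reactants, the drawn product and the list of bonds that change; no energy, no length and no bond order of the calculation was before it. The whole reaction is `CC(=O)O/[CH:7]=[CH:9]/[CH:2]=[CH2:1].N#C[CH:4]=[CH2:8]>>CC(=O)O[C@@H:7]1[CH:9]=[CH:2][CH2:1][CH2:8][C@H:4]1C#N`. In the naming used from here on, partner A is `[CH2:1]=[CH:2]/[CH:9]=[CH:7]/OC(C)=O`, which bears C1, C2, C7 and C9, and partner B is `[CH2:8]=[CH:4]C#N`, which bears C4 and C8. In partner A the four carbons C1, C2, C9 and C7 make a chain of alternating double and single bonds, and the oxygen of the ester group is attached to C7, while C1 is a plain methylene end. In partner B the cyano group is attached to C4, and C8 is the methylene end. C1-C8 forms and C7-C4 forms, so a ring of six carbons closes. In the product the carbon with the ester group and the carbon with the cyano group are neighbours. C1-C2, C9-C7 and C8-C4 are drawn double in the reactants and single in the product. C2-C9 rises to a double bond. The path treated is the exo one, and the reacting atoms form a ring of six atoms at the transition state.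

The forecaster reasoned that the oxygen on C7 should make the unsubstituted end C1 the nucleophilic end of partner A. It reasoned that the cyano group should gather the electrophilic character of partner B on the unsubstituted end C8. The bond between these two ends was therefore expected to be the shorter one at the transition state, and the bond between the two substituted carbons was expected to be the longer one. The forecaster argued that the two partners are activated in a complementary way and that the pi systems should stay largely intact at the saddle point, so an early transition state was expected. For the barrier, the forecaster thought that the pairing of the two substituents should bring it down. It judged the cyano-bearing alkene a limited acceptor, and it expected no extra stabilisation from the exo arrangement.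

The geometry comes before the energy. The optimised saddle point has a single imaginary frequency of 455i cm-1, and it shows C1-C8 measuring 2.10 Å at the transition state. On this distance, the forecast of 2.15 Å for C1-C8 was 0.05 Å too long, which counts as a hit. The other new contact, between the two substituted carbons, appears as C7-C4 measuring 2.47 Å. The forecast of 2.55 Å for C7-C4 was 0.08 Å too long, which counts as a hit. At the far end the ring is closed, with C1-C8 measuring 1.53 Å at the product end of the path and C7-C4 measuring 1.54 Å.

How far have the bonds come at the saddle point? For the quantities that answer this, the bond orders are of Wiberg's kind, in the IAO basis and the charges are IAO charges, at B3LYP-D3(BJ)/def2-SVP. In these terms C1-C8 has made 43% of its change in bond order at the transition state, and C7-C4 has made 25% of its change in bond order. Over both, on average the two forming bonds stand at 34% of their change in bond order. As to the place of the saddle point on the path, the blind forecast that the transition state would be early holds: the saddle point is early. Between the two molecules, partner A has given up 0.12 e of charge at the transition state.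

The height of the climb remains. For what comes next, energies are given in electronic energy at ωB97M-V/def2-TZVP//B3LYP-D3(BJ)/def2-SVP in the gas phase, unless something else is named, and a barrier is counted from the separated molecules. The geometry's own method yields a barrier of 12.8 kcal/mol in electronic energy above the separated molecules at B3LYP-D3(BJ)/def2-SVP in the gas phase. The product side is reached with a -47.5 kcal/mol reaction energy in electronic energy between the separate, relaxed molecules of the two sides at ωB97M-V/def2-TZVP//B3LYP-D3(BJ)/def2-SVP in the gas phase. The single-point calculation on the same geometries leads to a barrier of 19.6 kcal/mol in electronic energy above the separated molecules at ωB97M-V/def2-TZVP//B3LYP-D3(BJ)/def2-SVP in the gas phase. Regarding this quantity, the blind forecast of 18.0 kcal/mol for the barrier in electronic energy above the separated molecules at ωB97M-V/def2-TZVP//B3LYP-D3(BJ)/def2-SVP in the gas phase was 1.6 kcal/mol too low, which counts as a hit.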